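In the reaction `C[C@@:2]1(c2ccc(Cl)cc2)[CH2:4][C:1](=O)[O:8]1>>C[C:2](c1ccc(Cl)cc1)=[CH2:4].O=[C:1]=[O:8]`, the substituents of the reactant `C[C@@:2]1(c2ccc(Cl)cc2)[CH2:4][C:1](=O)[O:8]1` are gathered on C2: a methyl group and a para-chlorophenyl group sit on this carbon, beside its bonds to the ring oxygen O8 and to the methylene carbon C4. With these four different neighbours and no hydrogen, C2 is the stereocentre of the reactant. C4 carries two hydrogens and no other group, and it stands between C2 and the carbonyl carbon C1. C1 carries no hydrogen; its neighbours are C4, O8 and the carbonyl oxygen outside the ring. The atoms C2, C4, C1 and O8 make up a four-membered ring, and the chlorine stands on the aromatic ring at the para position, away from all four of these labelled atoms.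

As drawn, from left to right, this step is a loss of carbon dioxide from a beta-lactone ([2+2] cycloreversion to an alkene).

Two bonds of the ring break in this step: C4-C1, which joins the methylene carbon to the carbonyl carbon, and C2-O8, which joins the substituted carbon to the ring oxygen. The single molecule of the reactant thereby comes apart into two molecules. The atoms C2 and C4 stay joined, and C4-C2 rises to a double bond, giving the alkene `[CH2:4]=[C:2](C)c1ccc(Cl)cc1`. The methylene end of this alkene is C4, and its other end, C2, keeps the methyl group and the para-chlorophenyl group. The atoms C1 and O8 also stay joined, and O8-C1 rises to a double bond, giving `O=[C:1]=[O:8]`, in which C1 holds O8 and the former carbonyl oxygen. The aromatic ring, its chlorine and the methyl group pass through the step with their bonds as drawn, and C4 keeps its two hydrogens. C2 has three neighbours in the alkene, so the stereocentre of the reactant is gone from the product. A path was followed from the saddle point of this step down to both ends, to the reactant on the one side and to the alkene and carbon dioxide on the other.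

A bond's progress is the share made of its change in Wiberg bond order from end to end of the path; the energies, electronic, in the gas phase, at B3LYP-D3(BJ)/def2-SVP, count from the minimum at the reactant end of the path. This step's barrier is 30.4 kcal/mol and its reaction energy -14.3 kcal/mol. At the saddle point C4-C1 measures 1.69 Å (bond order 0.67) and C2-O8 measures 2.28 Å (bond order 0.14). At the saddle point the two breaking bonds have come 57% of their way on the mean; its class, 142 steps computed alike, has a median of 59%, with eight of ten from 57% to 60%: this step lies at the lower edge of that span. These steps split at their median reaction energy, -14.7 kcal/mol: the more downhill half has its saddle points at a median of 59%, the other half at 59%: in this class the two halves do not part clearly; this step is of the less downhill half. Taken class by class, 87 classes computed alike: the classes' saddle points lie at a median of 27% in the third with the most downhill median reaction energies (-107.9 kcal/mol to -31.5 kcal/mol), 39% in the middle third, 51% in the third at the uphill end (-9.5 kcal/mol to +39.7 kcal/mol); this step's class, at -14.7 kcal/mol, belongs to the middle third; for related steps textbooks know this direction, the more downhill the earlier the saddle point, as the Hammond postulate. In 0 of every 100 steps of this step's class the bond that stands in C4-C1's place is further along at the saddle point than the one in C2-O8's, in 98 the other way round; in 2 the two are level or no call can be made; in this step C2-O8 is the further along.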